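The structures first: `[CH2:9]=[NH+:5][CH2-:2].O=[N+]([O-])c1cccc(C[C:4]#[CH:3])c1>>O=[N+]([O-])c1cccc(C[C:4]2=[CH:3][CH2:9][NH:5][CH2:2]2)c1`. The forecaster reasoned that the unsubstituted dipole would have two like ends. It concluded that any difference between the two new bonds would have to come from the alkyne.

The step drawn here, read from left to right, is a 1,3-dipolar cycloaddition of an azomethine ylide to an alkyne.

Partner A is `[CH2:9]=[NH+:5][CH2-:2]`, which bears C2, N5 and C9, and partner B is `[CH:3]#[C:4]Cc1cccc([N+](=O)[O-])c1`, which bears C3 and C4.

I read the drawing atom by atom. Partner A is a chain of three atoms: C9, N5, C2. N5 sits in the middle and bears the positive charge. C2 bears the negative charge. C9 is double-bonded to N5. Partner B has a triple bond between C3 and C4. C3 is the terminal carbon and carries a hydrogen. C4 carries a methylene group, and that methylene leads to a benzene ring with a nitro group. Two bonds form, C9-C3 and C2-C4. The ring that closes holds C2, N5, C9, C3 and C4, five atoms in all. The triple bond C3-C4 ends up as a double bond in that ring. C9-N5 drops to a single bond. I commit to that and move on.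

Now the forecast on the new bonds. The forecaster expected C9-C3 to be the shorter of the two at the transition state. It reasoned that the terminal carbon C3 would be more exposed than the substituted C4. It expected C2-C4 to be noticeably longer.

Next, the barrier. The forecaster judged that this dipole would have a low electronic barrier. It assumed that bringing two molecules together would add a penalty in the free energy. It reasoned that those two parts combined would give its figure for the barrier.

Last, the look of the transition state. The forecaster expected a strongly exergonic step. It inferred that the transition state would be early and would stand closer to the reactants than to the product.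

I turn to the calculation. The setting, unless another is named: free energy (low modes after Grimme, 1 atm), ωB97M-V/def2-TZVP//B3LYP-D3(BJ)/def2-SVP, the gas phase, with a barrier measured from the separated molecules.

How high is the climb? The calculation gives a barrier of 14.1 kcal/mol at ωB97M-V/def2-TZVP//B3LYP-D3(BJ)/def2-SVP in the gas phase, in free energy (low modes after Grimme, 1 atm), above the separated molecules. The blind forecast of 19.0 kcal/mol for the barrier in free energy (low modes after Grimme, 1 atm) above the separated molecules at ωB97M-V/def2-TZVP//B3LYP-D3(BJ)/def2-SVP in the gas phase lies 4.9 kcal/mol over the calculated value.

Where does the path end? I get a -69.6 kcal/mol reaction energy at ωB97M-V/def2-TZVP//B3LYP-D3(BJ)/def2-SVP in the gas phase, in free energy (low modes after Grimme, 1 atm), between the separate, relaxed molecules of the two sides. The path runs in one stage.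

What goes into the climb? Each partner has to bend on the way up. The electronic distortion energy of partner A at B3LYP-D3(BJ)/def2-SVP in the gas phase, 5.6 kcal/mol, is smaller than that of partner B, 9.4 kcal/mol. Against that stands an electronic interaction energy of -19.2 kcal/mol between the two distorted partners at the transition state at B3LYP-D3(BJ)/def2-SVP in the gas phase.

Which pair of orbitals sits closer? The gap from the HOMO of partner B to the LUMO of partner A at B3LYP-D3(BJ)/def2-SVP, 7.6 eV, is larger than the gap from the HOMO of partner A to the LUMO of partner B at B3LYP-D3(BJ)/def2-SVP, 1.8 eV.

Now I stand at the saddle point and measure. The optimised structure has a C9-C3 distance of 2.43 Å at the transition state. The forecast of 2.25 Å for C9-C3 is 0.18 Å shorter than the calculated value.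

I measure the other new bond and get a C2-C4 distance of 2.54 Å. The forecast of 2.45 Å for C2-C4 is 0.09 Å shorter than the calculated value and counts as a hit.

How far have the bonds come? By bond order is meant the Wiberg bond order in the IAO basis, by charge the IAO charge, at B3LYP-D3(BJ)/def2-SVP. In those terms the calculation has a C9-C3 bond order of 0.24 at the transition state and a C2-C4 bond order of 0.21. On the old bonds I read a C3-C4 bond order of 2.62, a C9-N5 bond order of 1.36 and an N5-C2 bond order of 1.35. Charge moves as well: partner A has given up 0.15 e of charge at the transition state, and partner B has taken up 0.15 e of charge at the transition state.

I put the two new bonds on one scale. C9-C3 has made 23% of its change in bond order at the transition state, and C2-C4 has made 20% of its change in bond order. At the transition state, C9-C3 and C2-C4 are about equally far along. On average the two forming bonds stand at 22% of their change in bond order at the transition state.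

That brings me to the look of the saddle point: the blind forecast that the transition state would be early holds: this is an early transition state.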